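Notes for later. Start at the reactant end, where every bond still stands as drawn on the left: `N#CCC1(CC#N)CC[C:2](=[O+:7][O-:5])[CH2:3]C1>>N#CCC1(CC#N)CC[C:2]([O:7][OH:5])=[CH:3]C1`.

Left side, atom by atom. The ring is a six-membered carbocycle. The ring carbon across from C2 carries two cyanomethyl groups, and these carry no labels and look the same on both sides. C2 is joined to O7 by a double bond. O7 bears the formal plus charge, and O5, bonded to O7, bears the formal minus charge. Next to C2 in the ring sits C3, a methylene carbon, and H3 is one of its two hydrogens.

Right side: O5 holds the former H3, both formal charges are gone, O7 and O5 are joined by a single bond, and C2 and C3 share the ring double bond.

So the list of changes is short to write down. H3-O5 forms and H3-C3 breaks. C3-C2 rises to a double bond and C2-O7 drops to a single bond. H3 therefore travels from C3 to O5, the end oxygen of the chain, and O7 stays attached to C2 on both sides.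

The step drawn here, read from left to right, is a 1,4-shift of a hydrogen from the syn alkyl group of a carbonyl oxide to its end oxygen.

Three things to pin down on the walk along the path: the height of the climb, the place of the transition state, and how much the two bonds have changed there.

Bookkeeping for these notes: energies are given in electronic energy at B3LYP-D3(BJ)/def2-SVP in the gas phase and a barrier is counted from the minimum at the reactant end of the path, unless something else is named. Also, the charges are IAO charges and the bond orders are of Wiberg's kind, in the IAO basis.

Now watch H3 and its two partners, C3 and O5: 26% of the way along the stretch of the path in which the bonds change, the electronic energy at B3LYP-D3(BJ)/def2-SVP in the gas phase lies 12.4 kcal/mol above the minimum at the reactant end of the path; H3-O5 measures 1.53 Å (bond order 0.23), H3-C3 measures 1.23 Å (0.66).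

How high is the barrier? This path has a 14.4 kcal/mol barrier above the minimum at the reactant end of the path, in electronic energy at B3LYP-D3(BJ)/def2-SVP in the gas phase. Beside it stands a 13.9 kcal/mol barrier above the minimum at the reactant end of the path, in electronic energy at ωB97M-V/def2-TZVP//B3LYP-D3(BJ)/def2-SVP in the gas phase.

Where does the transition state lie? The transition state comes at 35% of the stretch of the path in which the bonds change.

And how much have the two bonds changed at that point? The two forming and breaking bonds have made 42% of their change in bond order at the transition state, on average: by that measure (under 40% early, over 60% late) it is central; where it lies on the way, in per cent of the stretch, is another measure.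

The path runs in one stage.

Next stop, H3 with C3 and O5 once more: 98% of the way along the stretch of the path in which the bonds change, the electronic energy at B3LYP-D3(BJ)/def2-SVP in the gas phase lies 11.4 kcal/mol below the minimum at the reactant end of the path; H3-O5 measures 0.98 Å (bond order 0.81), H3-C3 measures 2.02 Å (0.04).

Remaining gap: at 98% of that stretch the path is not yet at its end: the energy there lies 9.5 kcal/mol above the minimum at the product end of the path. The calculation gives a -20.9 kcal/mol reaction energy between the minima at the two ends of the path, in electronic energy at B3LYP-D3(BJ)/def2-SVP in the gas phase.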